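Which bonds form or break when this molecule rearranges? `C/[C:7]([C:11]#[C:4]O)=[C:1](\C)O>>[H]/[O+]=[C-:4]\[C:11]1=[C:7](C)[C:1]1(C)O` The reactant is one open chain with two hydroxyl groups. C1 bears a methyl group and a hydroxyl group and is drawn with a double bond to C7. C7 bears another methyl group and the alkyne carbon C11. C11 is drawn with a triple bond to C4, which carries the other hydroxyl group. One bond is new in the product: C1-C11 forms. No bond of the drawing breaks.

What happens to the multiple bonds along the chain? C1-C7 drops to a single bond. C7-C11 rises to a double bond. C4-C11 drops to a single bond.

What is there at the end that was not there at the start? The new bond closes a ring. The product holds a three-membered carbon ring with one double bond inside it. C1 is now a saturated ring carbon that keeps its methyl and hydroxyl groups, C7 keeps its methyl group, and C11 carries C4 outside the ring. C4 is drawn with a negative formal charge and a double bond to its oxygen. That oxygen is drawn with a positive formal charge and still holds its hydrogen. At the transition state three of the four labelled atoms form a ring, and a bond that changes lies outside it.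

Which bonds form or break in the other molecule? `C[C:5](=O)[CH:10](N)[C:3](=[O:2])[NH2:9]>>N[CH:10]=[C:3]=[O:2].C[C:5](=O)[NH2:9]` The reactant of the second reaction is built around C10, a carbon with one hydrogen. Three groups hang on it: an amino group, an acetyl group whose carbonyl carbon is C5, and a primary amide group whose carbonyl carbon is C3. C3 is drawn with a double bond to O2 and a single bond to the nitrogen N9. One bond is new: C5-N9 forms. Two bonds go: C10-C5 breaks and C3-N9 breaks.

What do these three changes do to the skeleton? N9 with its two hydrogens leaves C3 and arrives at C5, while C5 lets go of C10. C10-C3 rises to a double bond. O2 is drawn with a double bond to C3 on both sides of the arrow.

What is there at the end? Two molecules. One is acetamide, in which C5 bears its methyl group, its oxygen and N9. The other is a ketene with an amino group on C10: here C10, C3 and O2 stand in a row, joined by two double bonds. At the transition state four of the five labelled atoms form a ring, and a bond that changes only in its computed order, C3-O2, lies outside it.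

Where are the two reactions alike, read off the drawings? Each starts from one molecule, in each one bond forms, and in each every hydrogen stays on the atom that bore it. Where are they unlike? The first reaction's molecule is made of carbon, oxygen and hydrogen alone, and the second reaction's holds two nitrogen atoms too. The new bond joins two carbons in the first reaction, a carbon and a nitrogen in the second. The first reaction ends with a ring and a pair of formal charges; the second reaction's products are drawn with neither. On the count of molecules and on hydrogen, the second reaction's one reactant molecule ends as two molecules, the first reaction's stays one; in neither is a hydrogen among the atoms whose bonds form or break.

How high is each barrier, and from where is it counted? Each barrier is counted from the minimum at the reactant end of the path; all stand at ωB97M-V/def2-TZVP on geometries from B3LYP-D3(BJ)/def2-SVP in the gas phase. Zero-point and thermal terms come from the frequencies at B3LYP-D3(BJ)/def2-SVP, at 298.15 K. From electronic energy to free energy, the first reaction's barrier in kcal/mol reads 59.3, 57.7 (zero-point energy added), 57.1 (enthalpy), 58.4 (free energy, harmonic, 1 atm), 58.2 (free energy, low modes after Grimme, 1 M). The second reaction's barrier in kcal/mol: electronic energy 63.1; with zero-point energy 61.7; enthalpy 61.3; free energy (harmonic, 1 atm) 63.0; free energy (low modes after Grimme, 1 M) 62.4.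

What does the zero-point energy do to each barrier? In the calculation, zero-point energy shifts the first reaction's barrier by -1.6 kcal/mol and the second's by -1.4 kcal/mol: the two steps are about the same.

And the step that leads on from the enthalpy? Here from enthalpy to free energy (harmonic, 1 atm) the first reaction's barrier shifts by +1.3 kcal/mol and the second's by +1.7 kcal/mol: the two steps are about the same.

How does each zero-point step sit among computed reactions of its own kind? Among the 5,426 computed reactions in which one molecule stays one the zero-point step has a median of -2.2 kcal/mol and its first and last tenth at -3.9 kcal/mol and -0.9 kcal/mol: the first reaction's, -1.6 kcal/mol, lies between these two tenths. The second reaction's zero-point step, -1.4 kcal/mol, lies above the last tenth of the 1,593 computed reactions in which one molecule ends as more: median -4.2 kcal/mol, first and last tenth -6.1 kcal/mol and -2.3 kcal/mol.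

What does the change of standard state do? From 1 atm to 1 M neither free-energy barrier moves: in each reaction one species becomes one saddle point.

What becomes of the gap between the two reactions along the way? Set side by side, the first reaction's barrier less the second's is -3.8 kcal/mol in electronic energy and -4.2 kcal/mol in free energy (low modes after Grimme, 1 M): the gap moves by less than 1.0 kcal/mol.

What do other pairs of this kind show? This pair's two zero-point steps are about the same; in 66 of 100 pairs of this kind the zero-point step is the lower for the reaction whose molecule ends as more.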